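Which bonds have to be made and broken in `C/[CH:9]=[CH:5]/Br.O=[N+]([O-])c1cccc([C:7](=[O:4])[O:6][OH:8])c1>>C[C@@H:9]1[C@@H:5](Br)[O:8]1.O=[N+]([O-])c1cccc([C:7]([OH:4])=[O:6])c1`? Three have to form: C9-O8 and C5-O8, which close a three-membered ring on the two alkene carbons, and H8-O4. Two have to break: O8-H8 and O8-O6. In the same step C9-C5 drops to a single bond, C7-O4 drops to a single bond, and O6-C7 rises to a double bond. C5 carries the bromine and C9 the methyl group. Oxygen O8 passes to those two carbons, and its hydrogen H8 passes to O4 on the acid side.

The step drawn here, read from left to right, is an epoxidation of an alkene by a peracid (the Prilezhaev reaction).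

What has to be known before any barrier is worth quoting? The level, to begin with: one number answers only for the level that produced it. The saddle point and the minima on both sides were optimised at B3LYP-D3(BJ)/def2-SVP in gas phase, and the two other levels here are single points on those geometries. For what follows, unless something else is named, an energy here is an electronic energy at B3LYP-D3(BJ)/def2-SVP in the gas phase, and a barrier is counted from the separated molecules.

How high is the saddle point at the level of its own optimisation, and how far does that figure differ at the other two? And what of the reaction energy?

The climb to the saddle point comes out as a barrier of 12.0 kcal/mol at B3LYP-D3(BJ)/def2-SVP in the gas phase, in electronic energy, above the separated molecules. For the step as a whole, the calculation has a reaction energy of -51.3 kcal/mol at B3LYP-D3(BJ)/def2-SVP in the gas phase, in electronic energy, between the separate, relaxed molecules of the two sides.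

What, then, does B3LYP/6-31G(d) make of these same structures? The climb now stands at a barrier of 15.1 kcal/mol at B3LYP/6-31G(d)//B3LYP-D3(BJ)/def2-SVP in the gas phase, in electronic energy, above the separated molecules. For the two sides, the figure is a reaction energy of -50.1 kcal/mol at B3LYP/6-31G(d)//B3LYP-D3(BJ)/def2-SVP in the gas phase, in electronic energy, between the separate, relaxed molecules of the two sides. How large is the shift in the barrier? Here, from B3LYP-D3(BJ)/def2-SVP to B3LYP/6-31G(d)//B3LYP-D3(BJ)/def2-SVP the barrier, counted from the separated molecules, rises by 3.1 kcal/mol; both barriers are in electronic energy in the gas phase.

One level remains. What does it give? The climb comes out as a barrier of 27.5 kcal/mol at M06-2X/def2-TZVP//B3LYP-D3(BJ)/def2-SVP in the gas phase, in electronic energy, above the separated molecules. For the two sides, the calculation arrives at a reaction energy of -55.7 kcal/mol at M06-2X/def2-TZVP//B3LYP-D3(BJ)/def2-SVP in the gas phase, in electronic energy, between the separate, relaxed molecules of the two sides. And the shift in the barrier? Here, from B3LYP-D3(BJ)/def2-SVP to M06-2X/def2-TZVP//B3LYP-D3(BJ)/def2-SVP the barrier, counted from the separated molecules, rises by 15.5 kcal/mol; both barriers are in electronic energy in the gas phase. Outside that comparison, ωB97M-V/def2-TZVP, which benchmarks usually find more accurate, gives this step a barrier of 23.5 kcal/mol on the same geometries.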